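An ethyl group, a methyl group and a trifluoroacetyl group sit on or next to the reacting atoms of `CC[C:9](=[O:1])/[C:3](C(=O)C(F)(F)F)=[C:6](/C)[O:7][SiH3:5]>>CC/[C:9]([O:1][SiH3:5])=[C:3](\C(=O)C(F)(F)F)[C:6](C)=[O:7]`. As drawn, from left to right, this step is a 1,5-shift of a silyl group between the two oxygens of a silyl enol ether of a 1,3-dicarbonyl compound.

In the reactant `CC[C:9](=[O:1])/[C:3](C(=O)C(F)(F)F)=[C:6](/C)[O:7][SiH3:5]`, C3 stands in the middle of the chain of reacting atoms. It carries the trifluoroacetyl group, has a single bond to C9 and has a double bond to C6. C9 is a ketone carbon: it holds the ethyl group and a double bond to O1. C6 is the enol carbon: it holds the methyl group and O7, and O7 in turn carries the silyl group through Si5. That silyl group has three hydrogens on Si5 and no other substituent. O1 carries nothing beyond its double bond to C9. The carbonyl of the trifluoroacetyl group stands outside the reacting atoms, and its three fluorines stay on their carbon.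

Si5 passes from one oxygen to the other: O7-Si5 breaks and O1-Si5 forms. Four bonds of the chain between the two oxygens change their order as drawn. C6-O7 rises to a double bond, and O1-C9 drops to a single bond. C9-C3 rises to a double bond, and C3-C6 drops to a single bond. In the product `CC/[C:9]([O:1][SiH3:5])=[C:3](/[C:6](C)=[O:7])C(=O)C(F)(F)F`, C9 bears the ethyl group, O1 with the silyl group, and a double bond to C3; C6 is the carbonyl carbon of an acetyl group on C3, which still carries the trifluoroacetyl group.

The geometries come from B3LYP-D3(BJ)/def2-SVP; the barriers, electronic energies in the gas phase, count from the reactant at its lowest located minimum. At B3LYP/def2-SVP this step's barrier is 3.0 kcal/mol, at B3LYP-D3(BJ)/def2-SVP 3.0 kcal/mol: a move by 0.0 kcal/mol. Over 100 steps of the class, computed alike, that change has a median of -0.3 kcal/mol; its middle eight tenths run from -0.9 kcal/mol to +0.4 kcal/mol: this step lies inside that span. The class's median move, -0.3 kcal/mol, is small: what counts on a next step of this class computed alike is the allowance: the barrier at B3LYP/def2-SVP with the median added came within 0.7 kcal/mol of the barrier at B3LYP-D3(BJ)/def2-SVP in eight of ten or more of these steps. On this step itself 3.0 kcal/mol with the median added gives 2.7 kcal/mol, 0.3 kcal/mol from the 3.0 kcal/mol at B3LYP-D3(BJ)/def2-SVP: within that allowance; with nothing added the two barriers lie 0.0 kcal/mol apart; this step is itself among the 100 steps counted.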